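`Clc1ccc([CH:2]=[N+:3]=[N-:1])cc1.COCC[C:8]#[CH:9]`

The ring to start from is the one at the saddle point: five reacting atoms, C2, N3, N1, C9 and C8, in `Clc1ccc([CH:2]=[N+:3]=[N-:1])cc1.COCC[C:8]#[CH:9]>>COCC[C:8]1=[CH:9][N:1]=[N:3][C@H:2]1c1ccc(Cl)cc1`. The step drawn here, read from left to right, is a 1,3-dipolar cycloaddition of a diazo compound to an alkyne.

On the left, C2 is the diazo carbon. It carries one hydrogen and the chlorophenyl ring, with the chlorine para, and it is joined to N3, which is joined to the terminal N1. In the alkyne, C8 bears the methoxyethyl chain and C9 bears the terminal hydrogen. Two bonds form, C2-C8 and N1-C9. C2-N3 drops to a single bond, and C8-C9 drops to a double bond. In the drawn product C8 is doubly bonded to C9, C9 is joined to N1, N1 is doubly bonded to N3, N3 is joined to C2, and C2 is joined to C8: a five-membered ring.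

The saddle point and the minima on both sides were optimised at B3LYP-D3(BJ)/def2-SVP, and each other level here is a single point on those structures. How high does the saddle point lie above the two separate molecules? How far does that number differ from level to level? What does the step come to between its two sides?

The setting, unless another is named: electronic energy, B3LYP-D3(BJ)/def2-SVP, the gas phase, with a barrier measured from the separated molecules. The geometry's own level gives the step a barrier of 11.8 kcal/mol above the separated molecules, in electronic energy at B3LYP-D3(BJ)/def2-SVP in the gas phase. A single point on the same structures yields a barrier of 10.4 kcal/mol above the separated molecules, in electronic energy at B3LYP-D3(BJ)/6-31G(d)//B3LYP-D3(BJ)/def2-SVP in the gas phase. The next single point yields a barrier of 15.2 kcal/mol above the separated molecules, in electronic energy at B3LYP-D3(BJ)/def2-TZVP//B3LYP-D3(BJ)/def2-SVP in the gas phase. Then comes a barrier of 18.3 kcal/mol above the separated molecules, in electronic energy at M06-2X/def2-TZVP//B3LYP-D3(BJ)/def2-SVP in the gas phase. The remaining pair starts with a barrier of 15.7 kcal/mol above the separated molecules, in electronic energy at ωB97X-D/6-311+G(d,p)//B3LYP-D3(BJ)/def2-SVP in the gas phase. It closes with a barrier of 18.2 kcal/mol above the separated molecules, in electronic energy at ωB97X-D/def2-TZVP//B3LYP-D3(BJ)/def2-SVP in the gas phase.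

Now the reaction energies, in the same order of levels. The geometry's own level has a reaction energy of -52.8 kcal/mol between the separate, relaxed molecules of the two sides, in electronic energy at B3LYP-D3(BJ)/def2-SVP in the gas phase. The step then shows a reaction energy of -56.6 kcal/mol between the separate, relaxed molecules of the two sides, in electronic energy at B3LYP-D3(BJ)/6-31G(d)//B3LYP-D3(BJ)/def2-SVP in the gas phase. Next stands a reaction energy of -46.0 kcal/mol between the separate, relaxed molecules of the two sides, in electronic energy at B3LYP-D3(BJ)/def2-TZVP//B3LYP-D3(BJ)/def2-SVP in the gas phase. After that comes a reaction energy of -48.4 kcal/mol between the separate, relaxed molecules of the two sides, in electronic energy at M06-2X/def2-TZVP//B3LYP-D3(BJ)/def2-SVP in the gas phase. The calculation also has a reaction energy of -55.8 kcal/mol between the separate, relaxed molecules of the two sides, in electronic energy at ωB97X-D/6-311+G(d,p)//B3LYP-D3(BJ)/def2-SVP in the gas phase. The list for the two sides ends with a reaction energy of -53.0 kcal/mol between the separate, relaxed molecules of the two sides, in electronic energy at ωB97X-D/def2-TZVP//B3LYP-D3(BJ)/def2-SVP in the gas phase.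

Now the shifts of the barrier, each one set against the geometry's own level and taken in the same order. For the saddle point of this step, with B3LYP-D3(BJ)/def2-SVP as the reference, B3LYP-D3(BJ)/6-31G(d)//B3LYP-D3(BJ)/def2-SVP gives a barrier, counted from the separated molecules, that is 1.4 kcal/mol lower, in electronic energy in the gas phase. Then, with B3LYP-D3(BJ)/def2-SVP as the reference, B3LYP-D3(BJ)/def2-TZVP//B3LYP-D3(BJ)/def2-SVP gives a barrier, counted from the separated molecules, that is 3.4 kcal/mol higher, in electronic energy in the gas phase. For the next single point, with B3LYP-D3(BJ)/def2-SVP as the reference, M06-2X/def2-TZVP//B3LYP-D3(BJ)/def2-SVP gives a barrier, counted from the separated molecules, that is 6.5 kcal/mol higher, in electronic energy in the gas phase. On the same structures, with B3LYP-D3(BJ)/def2-SVP as the reference, ωB97X-D/6-311+G(d,p)//B3LYP-D3(BJ)/def2-SVP gives a barrier, counted from the separated molecules, that is 3.9 kcal/mol higher, in electronic energy in the gas phase. And for the remaining single point, with B3LYP-D3(BJ)/def2-SVP as the reference, ωB97X-D/def2-TZVP//B3LYP-D3(BJ)/def2-SVP gives a barrier, counted from the separated molecules, that is 6.4 kcal/mol higher, in electronic energy in the gas phase.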